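A: On seeing `C12(c3ccccc3C=Cc3ccccc31)O[C@H](CO2)[C@H]1[N:8](CCC[CH2:4][Br:2])CCCC1>>[Br-:2].C1CC[N+:8]2([C@H]([C@H]3COC4(O3)c3ccccc3C=Cc3c4cccc3)CCCC2)[CH2:4]1` the forecaster reasoned that the lone pair on N8 should attack C4 from the back side and expel bromide.

B: How is the step classed as drawn?

A: The reaction is a cyclisation in which an amine expels bromide from its own chain.

B: What can anyone read off the structures?

A: In the reactant, Br2 sits on C4 at the end of a four-carbon chain on N8. C4-N8 forms and Br2-C4 breaks. The product holds a new five-membered ring. Its nitrogen carries a formal positive charge, and bromide stands apart as an anion.

B: What did the forecaster make of that charge?

A: The forecaster reasoned that a neutral molecule should give a cation and an anion in the gas phase. Their own attraction and the polarisability of the large molecule would be their only support. That should make the transition state late and raise its energy.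

B: Anything in favour of the step?

A: The forecaster expected bromide as a good leaving group and an open primary carbon to ease the step. It also expected N8 to be a strong nucleophile.

B: And against?

A: It reasoned that the short tether should bend the approach of nitrogen to C4 and weaken orbital overlap. It also expected the branched ring carbon beside N8 to cost energy as the nitrogen becomes quaternary.

B: What about the two changing bonds?

A: The forecaster expected Br2-C4 to be strongly stretched at that late transition state. It expected C4-N8 to be fairly short there but clearly longer than in the product.

B: Now the calculation.

A: Coordinates and energies are those of a neural network potential, OrbMol v2. Gas-phase electronic energy is meant, counted from the path's first minimum.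

B: What is the barrier?

A: The computed step has a 24.2 kcal/mol barrier. The blind forecast of 22.0 kcal/mol for the barrier came out 2.2 kcal/mol too low. The path was traced from one initial conformer.

B: And the energy of the step as a whole?

A: The step carries a reaction energy of 6.9 kcal/mol, from start to end of the path, with the products together as an ion pair.

B: Now the two changing bonds.

A: Bond orders are Wiberg values, by GFN2-xTB. The saddle point has C4-N8 with a bond order of 0.36 in the transition state and Br2-C4 with a bond order of 0.50.

B: What are the lengths of Br2-C4?

A: The optimised structures have Br2-C4 of length 1.96 Å at the start of the path and Br2-C4 at 2.57 Å at the saddle. The forecast of 2.60 Å for Br2-C4 was 0.03 Å too long.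

B: And C4-N8?

A: The optimised product has C4-N8 at 1.53 Å at the path's product end, and the saddle point has C4-N8 measuring 2.02 Å at the saddle. The forecast of 2.05 Å for C4-N8 turned out 0.03 Å too long. The potential imitates ωB97M-V/def2-TZVPD. The reaction energy is uphill only because nothing solvates the ions in the gas phase: in a polar solvent such a ring closure runs downhill, to the ammonium salt.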